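The case is drawn as `C[C:5]1=[CH:10]C=[C:6](C(=O)C(F)(F)F)[CH2:4][CH2:7]1.Cl[C:3]#[CH:1]>>C[c:5]1[cH:10]c[c:6](C(=O)C(F)(F)F)[cH:4][cH:7]1.Cl[CH:3]=[CH2:1]`. The left-hand molecule has a six-membered carbon ring with two double bonds, and two of its ring carbons carry two hydrogens each. These two carbons are C4 and C7, and they are bonded to each other. C4 stands next to C6, which bears the trifluoroacetyl group; C7 stands next to C5, which bears the methyl group. The partner is small: C3 bears the chlorine and C1 bears a hydrogen, with a triple bond between them. Reading the two sides against each other, H4 moves from C4 to C1, and H7 moves from C7 to C3. The new bonds H4-C1 and H7-C3 form, and H4-C4 and C7-H7 break. On the right the ring has lost those two hydrogens, and C1-C3 is drawn double. The step drawn here, read from left to right, is a transfer of two hydrogens from a cyclohexadiene to an alkyne, drawn as one step.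

How high does the saddle point of this step lie? Which number deserves the name of the barrier, when one saddle point can be quoted in several correct ways? How far does that number move when the level of theory changes on unchanged geometries, and how far when a continuum medium is added?

Any barrier for this step rests on a stated convention. Unless something else is named, barriers are counted from the separated molecules and given in electronic energy, in the gas phase, at ωB97M-V/def2-TZVP//B3LYP-D3(BJ)/def2-SVP. On that footing the step carries a barrier of 32.3 kcal/mol above the separated molecules, in electronic energy at ωB97M-V/def2-TZVP//B3LYP-D3(BJ)/def2-SVP in the gas phase.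

With the saddle point and the minima on both sides kept as optimised at B3LYP-D3(BJ)/def2-SVP, the barrier in electronic energy above the separated molecules in the gas phase comes to 21.3 kcal/mol at B3LYP-D3(BJ)/def2-SVP, 29.3 kcal/mol at B3LYP/6-31G(d), 31.2 kcal/mol at M06-2X/6-311+G(d,p), 32.6 kcal/mol at M06-2X/def2-TZVP and 32.3 kcal/mol at ωB97M-V/def2-TZVP.

The first comparison is that going from B3LYP-D3(BJ)/def2-SVP to B3LYP/6-31G(d)//B3LYP-D3(BJ)/def2-SVP, in electronic energy in the gas phase, raises the barrier, counted from the separated molecules, by 8.0 kcal/mol. The second comparison is that going from B3LYP-D3(BJ)/def2-SVP to M06-2X/6-311+G(d,p)//B3LYP-D3(BJ)/def2-SVP, in electronic energy in the gas phase, raises the barrier, counted from the separated molecules, by 9.9 kcal/mol. The third comparison is that going from B3LYP-D3(BJ)/def2-SVP to M06-2X/def2-TZVP//B3LYP-D3(BJ)/def2-SVP, in electronic energy in the gas phase, raises the barrier, counted from the separated molecules, by 11.3 kcal/mol.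

Last comes the question of the surroundings. For acetonitrile, the barrier, counted from the separated molecules, rises by 1.2 kcal/mol on the way from the gas phase into a conductor-like polarizable continuum model of acetonitrile, at B3LYP-D3(BJ)/def2-SVP, in electronic energy. In the second model, the barrier, counted from the separated molecules, moves by 0.9 kcal/mol on the way from the gas phase into the SMD (solvation model based on density) continuum model of acetonitrile, at B3LYP-D3(BJ)/def2-SVP, in electronic energy: the two values count as about the same. Turning to toluene, the barrier, counted from the separated molecules, moves by 0.6 kcal/mol on the way from the gas phase into a conductor-like polarizable continuum model of toluene, at B3LYP-D3(BJ)/def2-SVP, in electronic energy: the two values count as about the same. In its second model, the barrier, counted from the separated molecules, moves by 0.6 kcal/mol on the way from the gas phase into the SMD (solvation model based on density) continuum model of toluene, at B3LYP-D3(BJ)/def2-SVP, in electronic energy: the two values count as about the same.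

The step ends with the ring and the partner in their drawn product forms. It has a reaction energy that comes to -52.0 kcal/mol between the minima at the two ends of the path, in electronic energy at ωB97M-V/def2-TZVP//B3LYP-D3(BJ)/def2-SVP in the gas phase. It also has a reaction energy that comes to -55.9 kcal/mol between the minima at the two ends of the path, in electronic energy at B3LYP-D3(BJ)/def2-SVP in the gas phase.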